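Start with what is drawn in `[CH:8]#[N+:7][S-:9].c1coc([CH:1]=[O:4])n1>>c1coc([C@H:1]2[CH:8]=[N:7][S:9][O:4]2)n1`. On the left partner, C8 carries one hydrogen and is joined to N7 by a triple bond. N7 bears the formal plus charge and S9, the end atom on the other side of N7, bears the formal minus charge. On the other partner, C1 is an aldehyde carbon: it carries one hydrogen, is double-bonded to O4, and is attached to an oxazole ring, at the ring carbon between the ring oxygen and the ring nitrogen. That ring is drawn unchanged on the right. So the reacting atoms are the two ends of the chain C8, N7, S9 and the two atoms of the carbonyl group. Two bonds form: C8-C1 and S9-O4. C1-O4 drops to a single bond, and C8-N7, drawn triple on the left, is drawn double on the right. The product holds a new ring of five atoms: C1, C8, N7, S9 and O4.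

The step drawn here, read from left to right, is a 1,3-dipolar cycloaddition of a nitrile sulfide to a carbonyl group. This way round is computed here as a rival to the other one; whether partners of these two kinds take it in an experiment is not said here.

Note to self on the structures behind the numbers: the saddle point and the minima on both sides were optimised at B3LYP-D3(BJ)/def2-SVP, and every other level below is a single point on those geometries. The level is B3LYP-D3(BJ)/def2-SVP in the gas phase and the energies are given in electronic energy, unless something else is named; a barrier is counted from the separated molecules.

How high is the saddle point on the way to this ring? And how far does that number differ from one level to another? What about the energy of the whole step?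

The starting point is a barrier of 11.4 kcal/mol in electronic energy above the separated molecules at B3LYP-D3(BJ)/def2-SVP in the gas phase. For the whole step, the calculation finds a reaction energy in electronic energy between the separate, relaxed molecules of the two sides at B3LYP-D3(BJ)/def2-SVP in the gas phase that comes to -15.7 kcal/mol.

Next up, the entry for the saddle point is a barrier of 16.1 kcal/mol in electronic energy above the separated molecules at M06-2X/6-311+G(d,p)//B3LYP-D3(BJ)/def2-SVP in the gas phase. For the whole step it has a reaction energy in electronic energy between the separate, relaxed molecules of the two sides at M06-2X/6-311+G(d,p)//B3LYP-D3(BJ)/def2-SVP in the gas phase that comes to -18.9 kcal/mol. Against the geometry's own level, in electronic energy in the gas phase, the change from B3LYP-D3(BJ)/def2-SVP to M06-2X/6-311+G(d,p)//B3LYP-D3(BJ)/def2-SVP raises the barrier, counted from the separated molecules, by 4.7 kcal/mol.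

Two levels remain, and their names carry one basis set, so I take them as a pair. With PBE0-D3(BJ)/def2-TZVP the saddle point comes out as a barrier of 10.4 kcal/mol in electronic energy above the separated molecules at PBE0-D3(BJ)/def2-TZVP//B3LYP-D3(BJ)/def2-SVP in the gas phase. The whole step stands at a reaction energy in electronic energy between the separate, relaxed molecules of the two sides at PBE0-D3(BJ)/def2-TZVP//B3LYP-D3(BJ)/def2-SVP in the gas phase that comes to -26.4 kcal/mol. As for the shift, in electronic energy in the gas phase, the change from B3LYP-D3(BJ)/def2-SVP to PBE0-D3(BJ)/def2-TZVP//B3LYP-D3(BJ)/def2-SVP moves the barrier, counted from the separated molecules, by 1.0 kcal/mol, which counts as about the same.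

Last, the saddle point has a barrier of 14.6 kcal/mol in electronic energy above the separated molecules at ωB97M-V/def2-TZVP//B3LYP-D3(BJ)/def2-SVP in the gas phase. The whole step has a reaction energy in electronic energy between the separate, relaxed molecules of the two sides at ωB97M-V/def2-TZVP//B3LYP-D3(BJ)/def2-SVP in the gas phase that comes to -27.5 kcal/mol. And the shift for this one: in electronic energy in the gas phase, the change from B3LYP-D3(BJ)/def2-SVP to ωB97M-V/def2-TZVP//B3LYP-D3(BJ)/def2-SVP raises the barrier, counted from the separated molecules, by 3.2 kcal/mol.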